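The forecaster saw the structures and the list of bonds that change, and it saw no number from the calculation. So start where it started, with the drawing: `c12c([C@@H]3C[C@@H]([N:3](C)CC)CC3)c[nH]c2ccc(c1)C#N.C[CH2:4][Br:7]>>[C@@H]1(CC[C@H](c2c3cc(ccc3[nH]c2)C#N)C1)[N+:3]([CH2:4]C)(CC)C.[Br-:7]`. The drawing shows a displacement of halide from an alkyl halide by a tertiary amine. Reading the substrate: N3 carries an ethyl group, a methyl group and a cyclopentane ring, and that ring bears an indole with a cyano group on its benzene part. In the bromoethane, C4 is the methylene carbon, bonded to Br7. N3-C4 forms and C4-Br7 breaks. The product side shows a formal positive charge on N3, with Br7 as bromide.

Now the forecaster's line of thought, kept short. The forecaster reasoned that two neutral molecules would become an ion pair, and it pictured a late saddle point with much of the charge transfer achieved. The forecaster expected the weak carbon-bromine bond and the polarizable amine to pull the barrier down. It expected repulsion between the substituents on N3 and the methyl group on C4 to push the barrier up. The forecaster concluded that these effects would balance at one figure for the barrier. A late saddle point should stretch C4-Br7 well beyond its normal length. N3-C4 should stay longer than a finished bond, and the forecaster reasoned that repulsion around N3 would hold it slightly long.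

Now the calculation. The origin of the structures and energies is OrbMol v2 (a neural network potential). Counting starts at the separated molecules, in gas-phase electronic energy, save where noted.

Height of the step comes next. This step has a barrier that comes to 22.8 kcal/mol. The blind forecast of 20.0 kcal/mol for the barrier came out 2.8 kcal/mol too low. The path began from one initial conformer.

Then the bonds themselves. GFN2-xTB provided both the charges and the Wiberg bond orders. The two changing bonds carry N3-C4 with a bond order of 0.36 at the transition state and C4-Br7 with a bond order of 0.52.

Lengths now, one bond at a time. On the bromine side the optimised structures have C4-Br7 measuring 1.95 Å at the path's start and C4-Br7 at 2.54 Å at the saddle point. The forecast of 2.55 Å for C4-Br7 ended up 0.01 Å too long. On the nitrogen side the computed geometries give N3-C4 at 1.53 Å at the product end of the path and N3-C4 at 1.99 Å at the transition state. The guess of 2.05 Å for N3-C4 came out 0.06 Å too long. The potential imitates ωB97M-V in def2-TZVPD.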